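Student: How high is the barrier when the formyl group moves from nitrogen to oxygen in this hydrazine compound, and what does the transition state look like?

Let us begin with what the forecaster could see. It had the two drawn structures, the list of bonds that change, and the name of the method. It had no energy, no length and no bond order from the calculation.

The reactant is `O=[CH:8][NH:3]N[C:5](O)=[O:6]` and the product is `O=[CH:8][O:6][C:5]1(O)N[NH:3]1`. Read them side by side. The formyl carbon C8 is attached to N3 in the reactant and to O6 in the product. N3-C8 breaks, and C8-O6 forms. In the same step N3-C5 forms, which gives a ring of three atoms in the product, made of C5 and the two nitrogens. C5-O6 is drawn double in the reactant and single in the product. C5 ends up with four single bonds, carrying the hydroxyl group and the formyloxy group. At the transition state the reacting atoms N3, C5, O6 and C8 form a ring of four atoms.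

From this the forecaster reasoned toward a costly step. It argued that the amide-type bonding between N3 and the formyl group would have to be given up. It expected the small ring with two neighbouring nitrogens and their lone pairs to add to the cost. The forecaster pictured the formyl group swinging across a four-centre arrangement, which it thought would allow only poor overlap at C8. The forecaster concluded that the product should lie well above the reactant, and that the saddle point should therefore look like the product. It expected the old bond from nitrogen to the formyl carbon to be well stretched there, and it expected the ring-closing bond to be largely made.

Now to the calculated geometry, bond by bond. The ring-closing bond comes up for inspection at the saddle point, where the optimised structure has an N3-C5 distance of 1.50 Å at the transition state, against an N3-C5 distance of 1.42 Å at the product end of the path. The blind forecast of 1.75 Å for N3-C5 at the transition state came out 0.25 Å too long.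

The bond that lets the formyl group go starts with an N3-C8 distance of 1.38 Å at the reactant end of the path, and the saddle point shows an N3-C8 distance of 1.76 Å at the transition state. For this distance, the forecast of 2.00 Å for N3-C8 came out 0.24 Å too long. The bond from the formyl carbon to oxygen is found with a C8-O6 distance of 1.83 Å.

Next the energy. A word on conventions: the level is ωB97M-V/def2-TZVP//B3LYP-D3(BJ)/def2-SVP in the gas phase and the energies are given in electronic energy, unless something else is named; a barrier is counted from the minimum at the reactant end of the path. The climb from `O=CNNC(=O)O` to the saddle point comes out as a barrier of 86.3 kcal/mol in electronic energy above the minimum at the reactant end of the path at ωB97M-V/def2-TZVP//B3LYP-D3(BJ)/def2-SVP in the gas phase. On its height, the blind forecast of 58.0 kcal/mol for the barrier in electronic energy above the minimum at the reactant end of the path at ωB97M-V/def2-TZVP//B3LYP-D3(BJ)/def2-SVP in the gas phase came out 28.3 kcal/mol too low. The product side gives a reaction energy in electronic energy between the minima at the two ends of the path at ωB97M-V/def2-TZVP//B3LYP-D3(BJ)/def2-SVP in the gas phase that comes to 50.1 kcal/mol.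

What remains is how far the bonds have come at the top. For that question, the bond orders are of Wiberg's kind, in the IAO basis and the charges are IAO charges, at B3LYP-D3(BJ)/def2-SVP. In the calculation N3-C5 stands at 77% of its change in bond order at the transition state, while C8-O6 stands at 41% of its change in bond order. For the third bond, N3-C8 stands at 55% of its change in bond order. On average the three forming and breaking bonds stand at 57% of their change in bond order. Regarding the place of the saddle point along the path, the blind forecast that the transition state would be late does not hold: the saddle point is central.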